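Look at the reaction with me, as drawn: `[N:3]1(CCCCC1)Cc1nc2scc(n2c1-c1ccc(OC)cc1)C(=O)O.C[CH2:6][Br:1]>>c1cc(ccc1-c1c(nc2n1c(C(O)=O)cs2)C[N+:3]1([CH2:6]C)CCCCC1)OC.[Br-:1]`. The forecaster pictured the neutral nitrogen N3 attacking C6 from the back and expelling bromide. As drawn, the step is a substitution of halide by a tertiary amine. In the substrate N3 is bonded to three carbons, and in the bromoethane C6 is bonded to Br1. Between the two sides of the arrow, N3-C6 forms and C6-Br1 breaks, and the product carries a formal positive charge on N3 beside a bromide ion.

What would you pay for that? The forecaster reasoned that two neutral partners becoming an ion pair would be costly. It argued that N3 should be a fairly strong nucleophile as a saturated amine. It expected the fused ring system on the arm to weaken that strength slightly. It reasoned that the groups around N3 would raise the barrier, and that the methyl group on C6 would do so too. It thought that the aryl rings might ease the positive charge, and that weak carbon-hydrogen contacts might ease the departing bromide. It judged that these effects would offset the penalty only partly. It concluded that the barrier should stand above that of a simple trialkylamine with a methyl halide.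

And the transition state? The forecaster reasoned that the departure of bromide would demand a marked stretch of C6-Br1. It expected N3-C6 to remain clearly above its final length. It thought that the groups around N3 would keep that bond a little longer than an unencumbered amine would.

Now for the numbers. Both energies and geometries come from a neural network potential, OrbMol v2. Barriers count from the complex of both partners, in gas-phase electronic energy, save where noted.

How high is the step? The computation yields a barrier of 30.1 kcal/mol. The blind forecast of 22.0 kcal/mol for the barrier lay 8.1 kcal/mol too low. The barrier comes from one starting conformer.

What do the bonds look like at the transition state? GFN2-xTB gave both the charges and the Wiberg bond orders. Here you see N3-C6 with a bond order of 0.33 at the saddle point, beside C6-Br1 with a bond order of 0.54. Where has the charge gone? Between the partners, the substrate has given up charge at the transition state, and the bromoethane has taken up charge at the transition state.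

Now the lengths, one bond at a time. For the bond between nitrogen and carbon, the optimised structures give an N3-C6 separation of 1.52 Å at the path's end and N3-C6 measuring 2.04 Å at the saddle. The guess of 2.08 Å for N3-C6 proved 0.04 Å too long.

And the bond to bromine? Here the computed geometries give a C6-Br1 length of 1.96 Å at the reactant end and C6-Br1 measuring 2.52 Å in the transition structure. The forecast of 2.50 Å for C6-Br1 turned out 0.02 Å too short. The potential imitates ωB97M-V with def2-TZVPD.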